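Which bonds have to be made and broken in `C[S@:9]([CH2:3][CH3:5])=[O:2]>>[CH2:5]=[CH2:3].C[S:9][OH:2]`?

The step drawn here, read from left to right, is a sulfoxide syn elimination.

H5 passes from C5 to O2: H5-O2 forms and H5-C5 breaks. C3-S9 breaks as well.

What is each molecule? The reactant is ethyl methyl sulfoxide. S9, drawn as a stereocentre, carries O2, a methyl group and the ethyl group, which is joined through its methylene carbon C3. C5 is the methyl end of the ethyl group and bears H5 and two further hydrogens. The products are ethene, built from C3 and C5, and methanesulfenic acid, in which S9 holds the methyl group and O2, and O2 holds the former H5.

What else changes in the drawing? C5-C3 rises to a double bond, and the sulfur-oxygen bond, drawn double in the reactant, is drawn single in the acid.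

The structures are the gas-phase ones throughout, and a solvent model is laid on them in single-point calculations; a barrier is counted from the reactant at its lowest located minimum; all barriers rest on electronic energies from B3LYP-D3(BJ)/def2-SVP.

From the gas phase to a conductor-like polarizable continuum model of acetonitrile this step's barrier goes from 24.4 kcal/mol to 27.5 kcal/mol: the change of medium shifts the barrier by +3.1 kcal/mol.

Across the 106 steps counted in this class, the median shift of the barrier is +2.0 kcal/mol; eight of ten lie between +0.8 kcal/mol and +3.0 kcal/mol; this step is one of the counted; it lies above that span.

Should a further step of the class come up, add 2.0 kcal/mol to its barrier in the gas phase to estimate the one in the conductor-like model of acetonitrile, the margin being 1.2 kcal/mol (so far does the span reach from its median); the margin speaks of the shift alone and leaves open whether the continuum model is right; at 1.2 kcal/mol the margin is over half of the median's 2.0 kcal/mol: the rule says which way the barrier shifts rather than how far.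

On the present step 24.4 kcal/mol plus 2.0 kcal/mol comes out at 26.4 kcal/mol, and the calculation in the conductor-like model of acetonitrile has 27.5 kcal/mol, so that 1.1 kcal/mol lies between the two, inside the margin; the barrier in the gas phase, left as it is, lies 3.1 kcal/mol from the value computed in the conductor-like model of acetonitrile; a step past the span's end nearer the median may still be inside the margin, which goes by the longer side. The def2-SVP basis is too small for the bonds of oxidised sulfur. B3LYP-D3(BJ)/def2-SVP puts this step's gas-phase barrier too low: on the same geometries ωB97M-V/def2-TZVP gives 36.4 kcal/mol.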